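The forecaster saw the two structures, the bonds that change, the level, the medium and the question. It saw no number of the calculation. No energy, no length, no bond order, no orbital. I begin where it began, with the drawing.

The step as drawn is `Cl[C:6](=[CH2:8])[CH:3]=[O:5].CS/[CH:4]=[CH:9]/C>>CS[C@@H:4]1[O:5][CH:3]=[C:6](Cl)[CH2:8][C@H:9]1C`. The step drawn here, read from left to right, is a hetero-Diels-Alder reaction of a heterodiene with an alkene. The group on the alkene carbon without the donor sits under the heterodiene's two inner atoms, and the donor group on the alkene points away from them.

I name the molecules next. Partner A is `[CH2:8]=[C:6](Cl)[CH:3]=[O:5]`, which bears C3, O5, C6 and C8, and partner B is `C/[CH:9]=[CH:4]/SC`, which bears C4 and C9.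

Now I read the atoms off. C3 is the carbonyl carbon and O5 is its oxygen. C6 stands next to C3 and bears the chlorine. C8 is the methylene end, joined to C6 by a drawn double bond. In partner B, C4 bears the methylthio group and C9 bears the methyl group. C4 and C9 are joined by a drawn double bond.

Two bonds form. C8-C9 joins the methylene end to the methyl-bearing carbon. O5-C4 joins the oxygen to the sulfur-bearing carbon. C6-C3 rises to a double bond. C3-O5 drops to a single bond. C8-C6 drops to a single bond. C9-C4 drops to a single bond. The product holds a ring of six atoms. The chlorine stays on C6 and the methylthio group stays on C4.

I follow the forecaster now. The forecaster reasoned that the sulfur on C4 would raise the occupied orbital of partner B. It reasoned that the chlorine on C6 would lower the empty orbital of partner A. It expected the main flow of electrons to run from partner B into partner A. The forecaster judged C8 to be the more electrophilic carbon of partner A. It argued that the carbon-oxygen bond should not be especially advanced at the saddle point. It expected the carbon-carbon distance to stay long there. It expected the carbon-oxygen distance to be noticeably longer still. The forecaster pictured a geometry much closer to the separated molecules than to the ring. It concluded that the transition state should be early. The forecaster reasoned that the step would stay electronically demanding without a Lewis acid. It guessed a number for that barrier and a number for each of the two distances.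

Now the calculation. I take lengths first, then bond orders, then orbitals, then energies. I lay each item down on its own.

I go to the saddle point and look at the new carbon-carbon contact. The optimised structure has C8-C9 at 1.92 Å at the transition state. The forecast of 2.10 Å for C8-C9 came out 0.18 Å too long.

The carbon-oxygen contact comes next. Here the structure has O5-C4 at 2.54 Å. The forecast of 2.60 Å for O5-C4 came out 0.06 Å too long, which counts as a hit.

I check the ring at the other end of the path as well. There the calculation has C8-C9 at 1.54 Å at the product end of the path and O5-C4 at 1.42 Å.

Distances alone leave the bonding open. I want bond orders, and the charges are IAO charges and the bond orders are of Wiberg's kind, in the IAO basis, at B3LYP-D3(BJ)/def2-SVP. The saddle point has C8-C9 with a bond order of 0.54 at the transition state and O5-C4 with a bond order of 0.15. Around the ring I read C6-C3 with a bond order of 1.29 and C8-C6 with a bond order of 1.34. Beside them I read C3-O5 with a bond order of 1.59 and C9-C4 with a bond order of 1.38.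

How far have the two new bonds come? C8-C9 has made 54% of its change in bond order, and O5-C4 has made 15% of its change in bond order. The two forming bonds have made 35% of their change in bond order on average. The step has a synchronicity of 0.44 at the transition state. The blind forecast that the transition state would be early holds: the saddle point is early. The path has a single stage.

Now the frontier orbitals of the two partners. The gap from the HOMO of partner A to the LUMO of partner B at B3LYP-D3(BJ)/def2-SVP, 7.8 eV, is larger than the gap from the HOMO of partner B to the LUMO of partner A at B3LYP-D3(BJ)/def2-SVP, 3.3 eV.

I need energies now. What follows is electronic energy at ωB97M-V/def2-TZVP on geometries from B3LYP-D3(BJ)/def2-SVP in the gas phase, with each barrier counted from the separated molecules, wherever nothing else is named. The transition state computed for this step is the endo one. Endo and exo go by the alkene's methyl group here, and not by its thioether group. I settle the whole step before the climb. The calculation places a reaction energy of -33.3 kcal/mol at ωB97M-V/def2-TZVP//B3LYP-D3(BJ)/def2-SVP in the gas phase, in electronic energy, between the separate, relaxed molecules of the two sides.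

Then I split the climb into distortion and interaction. The electronic distortion energy of partner A at B3LYP-D3(BJ)/def2-SVP in the gas phase, 16.5 kcal/mol, is larger than that of partner B, 11.6 kcal/mol. The 16.5 kcal/mol of electronic energy to distort partner A, the 11.6 kcal/mol of electronic energy to distort partner B and the electronic interaction energy of -20.4 kcal/mol between them add up to the barrier of 7.7 kcal/mol in electronic energy above the separated molecules at B3LYP-D3(BJ)/def2-SVP in the gas phase.

One energy remains. The climb to settle is a 16.4 kcal/mol barrier at ωB97M-V/def2-TZVP//B3LYP-D3(BJ)/def2-SVP in the gas phase, in electronic energy, above the separated molecules. The blind forecast of 21.0 kcal/mol for the barrier in electronic energy above the separated molecules at ωB97M-V/def2-TZVP//B3LYP-D3(BJ)/def2-SVP in the gas phase came out 4.6 kcal/mol too high.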